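The same atoms stay joined on both sides of this step, and every stereocentre keeps its sense, as you can see in the molecule.

`C=CCNC(=O)[C@@H:1](C(C)C)[N:6]([C@H:2](C)c1ccccc1)[C:5](=[O:3])[c:4]1cccnc1`

The step is a rotation about the bond from carbon to nitrogen of a tertiary amide. Put your eye on C5-N6, the part that moves. At one end of it, C5 holds O3 and C4, and C4 belongs to a pyridine ring. At the other end, N6 holds C1 and C2. C1 carries an isopropyl group and a secondary amide whose nitrogen bears an allyl group, while C2 carries a methyl group and a phenyl ring. The drawing gives you these connections and leaves the shape open, and you have to ask for it. Both energies and geometries were produced by OrbMol v2 (a neural network potential). Which of C1 and C2 faces O3 at each end? C2 and C1 trade places: C2 is on the side of O3 in the first minimum, C1 in the second minimum. How do they get there? The torsion angle O3-C5-N6-C1 runs from about 155° through 66° in the transition structure to about 5°. The torsion angle O3-C5-N6-C2 goes from about -5° in the first minimum to -73° in the transition state and to about -150° in the second minimum. At the saddle point both groups on N6 lean toward O3, one on each face of the carbonyl plane. What happens to the bond doing the turning? In the first minimum C5-N6 is 1.37 Å, at the saddle point 1.44 Å, in the second minimum 1.38 Å. And what of the nitrogen itself? The angle sum at N6 goes from 357° in the first minimum to about 345° in the transition state and to 355° in the second minimum. Just one of the two ways over the top was computed. Now look at the carbonyl group: in the first minimum C5-O3 is 1.22 Å, at the transition state 1.21 Å, in the second minimum 1.22 Å. Does the pyridine ring sit still meanwhile? C5-C4 turns as well on the way. C5-C4 moves from 1.50 Å through 1.49 Å at the transition state to 1.50 Å. OrbMol v2 approximates ωB97M-V/def2-TZVPD. What, then, does the whole turn cost? The measure is gas-phase electronic energy, from the first minimum, unless said otherwise. The path demands a climb of 11.4 kcal/mol in electronic energy to the saddle point. The path began from one initial conformer. Counted from the start, the final form is 3.1 kcal/mol higher in electronic energy. From the far side, you climb a return barrier of 8.3 kcal/mol in electronic energy. Turning to free energy, you can write down 11.0 kcal/mol as the free energy of activation at 298 K and one atmosphere (Grimme's treatment of low modes). In free energy at 298 K, the end minus the start is 2.7 kcal/mol.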